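Which bonds change in the step `CC[N:3]=[N+:9]=[N-:7].CS(=O)(=O)/[CH:5]=[CH:6]/C>>CC[N:3]1[N:9]=[N:7][C@H:6](C)[C@H:5]1S(C)(=O)=O`, and what barrier does it have? As drawn, from left to right, this step is a 1,3-dipolar cycloaddition of an azide to an alkene. Two bonds have to be made, N3-C5 and N7-C6, and no bond is drawn as breaking. N3-N9 drops to a single bond, and C5-C6 drops to a single bond. The azide is ethyl azide: N3 carries the ethyl group, the central N9 a formal positive charge and the terminal N7 a formal negative charge. The alkene is a methyl sulfone drawn E about its C5-C6 double bond: C5 carries the methylsulfonyl group and one hydrogen, C6 a methyl group and one hydrogen. In the product, N3, N9, N7, C6 and C5 make up a five-membered ring, and no atom bears a formal charge. N3 there has three single bonds: to N9, to C5 and to the ethyl group. C5 and C6 are both stereocentres of the product, each with its one hydrogen. As its zero a barrier has the separated molecules; the geometries are those optimised in the gas phase, and a solvent model enters by single-point energies on them; the level is B3LYP-D3(BJ)/def2-SVP throughout, and the kind of energy is electronic. In a conductor-like polarizable continuum model of acetonitrile this step's barrier is 11.3 kcal/mol; in the SMD (solvation model based on density) continuum model of acetonitrile it is 10.0 kcal/mol; the shift with the change of model is -1.3 kcal/mol. In the class as counted, 647 steps, the shifts centre on a median of -1.4 kcal/mol, with eight of ten inside -1.7 kcal/mol to -1.0 kcal/mol; this step, itself counted, lies within that span. For a further step that belongs to this class, its barrier in the conductor-like model of acetonitrile less 1.4 kcal/mol stands for the one in the SMD model of acetonitrile; the margin that goes with the estimate is 0.4 kcal/mol, the farthest that the span runs from its median; that margin is on the change of model alone. For the step at hand, 11.3 kcal/mol less 1.4 kcal/mol gives 9.9 kcal/mol; computed in the SMD model of acetonitrile, the barrier is 10.0 kcal/mol; the gap, 0.1 kcal/mol, lies inside the margin; without the 1.4 kcal/mol of the rule the gap is 1.3 kcal/mol. On the same geometries the more reliable ωB97M-V/def2-TZVP puts this step's gas-phase barrier 9.3 kcal/mol higher than B3LYP-D3(BJ)/def2-SVP does.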